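A methyl group sits on each of the three nitrogen atoms of `C/[N:3]=[N+:1](\C)[N-:7]C`, and the molecule has no other substituent. The chain runs N3, N1, N7, with N1 at its centre. The two ends of the chain, N3 and N7, are the atoms that react, so each reacting nitrogen carries one methyl group directly, and the methyl group on N1 stands on the atom next to both of them. As drawn, N1 has a positive formal charge, N7 has a negative formal charge, and N3 has none. The partner is ethyne, `[CH:4]#[CH:8]`: C4 and C8 each bear one hydrogen atom and no other group. C4 and C8 thus carry the same group, and N3 and N7 carry the same group.

The two ends of the nitrogen chain add across the carbon-carbon triple bond: N3-C4 forms at one end and N7-C8 forms at the other. Two bonds form, and none is drawn as breaking. N3-N1 drops to a single bond, and C4-C8 drops to a double bond.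

The product, `C[N:3]1[N:1](C)[N:7](C)[CH:8]=[CH:4]1`, is an uncharged five-membered ring of three nitrogen atoms and two carbon atoms. Around the ring the atoms run N3, N1, N7, C8, C4. All three methyl groups stay on the atoms that held them, one each on N3, N1 and N7, and the three methylated nitrogens stand side by side in the ring. Each ring nitrogen now has three single bonds as drawn: two within the ring and one to its methyl group. The two hydrogen atoms remain on C4 and C8.

A card of this reaction's class is counted over 36 reactions that we have computed ourselves, each with a path that joins its two ends; each is, as drawn, a 1,3-dipolar cycloaddition of an azimine to an alkyne; all of them pair an azimine with an internal alkyne or ethyne. Energies are electronic energies at ωB97M-V/def2-TZVP//B3LYP-D3(BJ)/def2-SVP in the gas phase; a barrier counts from the separated molecules. The card's median barrier is 13.7 kcal/mol, and eight of ten of its barriers lie between 8.0 kcal/mol and 21.5 kcal/mol. Tried on its own members, each left out in turn, the median of the others misses the calculated barrier by 3.5 kcal/mol on the mean; 53% of these estimates lie within two kcal/mol. For this reaction the estimate, the median of the other members, is 13.5 kcal/mol. Its calculated barrier is 18.8 kcal/mol. Among the card's barriers this one lies inside the span that holds eight of ten. The estimate is 5.3 kcal/mol too low; this miss is larger than the card's mean error, 3.5 kcal/mol. At the saddle point, for N3-C4 eight of ten of the card's reactions have 2.08 Å to 2.20 Å, the card estimates 2.16 Å, and the calculation gives 2.10 Å; for N7-C8 eight of ten of the card's reactions have 2.12 Å to 2.22 Å, the card estimates 2.19 Å, and the calculation gives 2.20 Å. The saddle point is early, judged by how far the bond changes have come.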